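`c1coc(/[CH:5]=[CH:2]/[CH:9]=[CH2:7])c1.O=C[C:3](F)=[CH2:8]`

Notes to self on this one. Bonds to make: C7-C3 and C5-C8, in `c1coc(/[CH:5]=[CH:2]/[CH:9]=[CH2:7])c1.O=C[C:3](F)=[CH2:8]>>O=C[C@:3]1(F)[CH2:7][CH:9]=[CH:2][C@H:5](c2ccco2)[CH2:8]1`. Along the way C3-C8, C7-C9 and C2-C5 each drop to a single bond, and C9-C2 rises to a double bond. C5 carries the furan ring; C3 carries fluorine and the formyl group. The product ring, as drawn, has six members: C3, C7, C9, C2, C5 and C8. The step drawn here, read from left to right, is a Diels-Alder reaction.

The saddle point and the minima on both sides were optimised at B3LYP-D3(BJ)/def2-SVP in the gas phase, and every other level here is a single point on those geometries. In the calculation, the reacting atoms at the saddle point form a ring of six atoms, and the shape is endo, with the formyl group s-cis to the C3-C8 double bond. Two questions to keep open: how far does each other level shift the barrier, and how high does the barrier stand at each of them? Unless something else is named, an energy here is an electronic energy at B3LYP-D3(BJ)/def2-SVP in the gas phase and a barrier is counted from the separated molecules.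

Shifts before barriers, one functional after another. Opening with the plain form of the functional, with B3LYP-D3(BJ)/def2-SVP as the reference, B3LYP/6-31G(d)//B3LYP-D3(BJ)/def2-SVP gives a barrier, counted from the separated molecules, that is 9.6 kcal/mol higher, in electronic energy in the gas phase. Next, on the same basis set, with B3LYP-D3(BJ)/def2-SVP as the reference, B3LYP-D3(BJ)/6-31G(d)//B3LYP-D3(BJ)/def2-SVP moves the barrier, counted from the separated molecules, by no more than 0.4 kcal/mol, in electronic energy in the gas phase: the two values count as about the same. A different functional and a different basis set close the set: with B3LYP-D3(BJ)/def2-SVP as the reference, ωB97X-D/6-311+G(d,p)//B3LYP-D3(BJ)/def2-SVP gives a barrier, counted from the separated molecules, that is 5.3 kcal/mol higher, in electronic energy in the gas phase.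

Now the barriers themselves, in that order of levels, with the reference at the head. The geometry's own level gives a 12.3 kcal/mol barrier at B3LYP-D3(BJ)/def2-SVP in the gas phase, in electronic energy, above the separated molecules. Then comes a 21.9 kcal/mol barrier at B3LYP/6-31G(d)//B3LYP-D3(BJ)/def2-SVP in the gas phase, in electronic energy, above the separated molecules. The next single point returns an 11.9 kcal/mol barrier at B3LYP-D3(BJ)/6-31G(d)//B3LYP-D3(BJ)/def2-SVP in the gas phase, in electronic energy, above the separated molecules. The set closes with a 17.6 kcal/mol barrier at ωB97X-D/6-311+G(d,p)//B3LYP-D3(BJ)/def2-SVP in the gas phase, in electronic energy, above the separated molecules.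

What about the product side of the step? The geometry's own level gives a -38.9 kcal/mol reaction energy at B3LYP-D3(BJ)/def2-SVP in the gas phase, in electronic energy, between the separate, relaxed molecules of the two sides. Then comes a -30.7 kcal/mol reaction energy at B3LYP/6-31G(d)//B3LYP-D3(BJ)/def2-SVP in the gas phase, in electronic energy, between the separate, relaxed molecules of the two sides. The next entry is a -38.9 kcal/mol reaction energy at B3LYP-D3(BJ)/6-31G(d)//B3LYP-D3(BJ)/def2-SVP in the gas phase, in electronic energy, between the separate, relaxed molecules of the two sides. Closing the notes, there is a -44.7 kcal/mol reaction energy at ωB97X-D/6-311+G(d,p)//B3LYP-D3(BJ)/def2-SVP in the gas phase, in electronic energy, between the separate, relaxed molecules of the two sides.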